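Notes to self on this one, working out from the drawing. The first partner is `COC(=O)C[N+:2](=[CH2:9])[O-:7]`. N2 is its centre: N2 carries a formal plus charge and has three neighbours. O7 sits on N2 with a formal minus charge, C9 is a methylene end joined to N2 by a double bond, and the third neighbour is a methylene carbon that leads on to the methyl ester group. The ester group stands one carbon away from N2, with no direct bond to C9 or O7. The second partner is `c1cncc([C:1]#[CH:3])c1`. C1 and C3 are the two alkyne carbons, joined by a triple bond. C1 carries the pyridine ring and no hydrogen; C3 carries one hydrogen.

The drawn product is `COC(=O)C[N:2]1[CH2:9][C:1](c2cccnc2)=[CH:3][O:7]1`. C9-C1 forms and O7-C3 forms, so two bonds form, one at each alkyne carbon. C9-N2 drops to a single bond, and C1-C3 is drawn double on the product side. N2 and O7 carry no formal charge in the product, and the pyridine ring stays on C1. The product has a five-membered ring.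

The step drawn here, read from left to right, is a 1,3-dipolar cycloaddition of a nitrone to an alkyne.

The setting, unless another is named: electronic energy, B3LYP-D3(BJ)/def2-SVP, the gas phase, with a barrier measured from the complex of the two partners. Charges are IAO charges and bond orders are Wiberg bond orders in the IAO basis.

In the calculation, for the pairs C9 with C1 and O7 with C3, 25% into the stretch of the path in which the bonds change, the electronic energy at B3LYP-D3(BJ)/def2-SVP in the gas phase stands at 12.7 kcal/mol above the complex of the two partners; C9-C1 is 2.46 Å long (bond order 0.15), O7-C3 is 2.20 Å long (0.19).

Where does the transition state lie? The transition state is reached at 41% of the stretch of the path in which the bonds change. The climb to it comes out as a 14.9 kcal/mol barrier above the complex of the two partners, in electronic energy at B3LYP-D3(BJ)/def2-SVP in the gas phase, beside a 17.7 kcal/mol barrier above the complex of the two partners, in electronic energy at ωB97M-V/def2-TZVP//B3LYP-D3(BJ)/def2-SVP in the gas phase.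

How far have the forming bonds come at that saddle point? At the transition state the two forming bonds stand, on average, at 31% of their change in bond order; under 40% counts as early and over 60% as late, so it is early; the per cent of the stretch measures something else, the place on the way. Which of O7-C3 and C9-C1 has come further there? At the transition state, O7-C3 and C9-C1 are about equally far along. And do the two change together or one after the other over the whole path? Along the path C9-C1 and O7-C3 change together. The path has a single stage.

Then C9-C1 and O7-C3 once more: 49% into the stretch of the path in which the bonds change, the electronic energy at B3LYP-D3(BJ)/def2-SVP in the gas phase stands at 13.8 kcal/mol above the complex of the two partners; C9-C1 is 2.17 Å long (bond order 0.42), O7-C3 is 1.95 Å long (0.46).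

From the point at 49% of that stretch the energy has 57.7 kcal/mol yet to fall to the minimum at the product end of the path. The calculation gives a reaction energy of -43.9 kcal/mol between the minima at the two ends of the path, in electronic energy at B3LYP-D3(BJ)/def2-SVP in the gas phase.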